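Student: How do I read this step, from the drawn structures through to its barrier, when I have no computer beside me?

Tutor: Start with the bonds that have to be made and broken, and keep the drawing beside you: in `C[O-:1].C#C[CH2:9][N+:6](C)(C)C>>C#C[CH2:9][O:1]C.C[N:6](C)C`, O1-C9 forms and C9-N6 breaks. C9 stands in both of those bonds, and that is the atom to keep your eye on. Read the left side atom by atom. O1 carries the negative charge and one methyl group, in `C[O-:1]`. N6 carries the positive charge and three methyl groups, and its fourth neighbour is C9. C9 is a methylene carbon with two hydrogens, and its remaining neighbour is a carbon of the terminal alkyne in `C#C[CH2:9][N+:6](C)(C)C`. Each side of the arrow holds two species, and the charges on the left cancel. Now read the right side. C9 still has its two hydrogens and the same alkyne carbon, and its fourth neighbour is now O1, in the ether `C#C[CH2:9][O:1]C`. Count the neighbours of C9 on each side: four on the left and four on the right. N6 keeps its three methyl groups and appears in the neutral amine `CN(C)C`. The triple bond is drawn the same on both sides, and both products carry no formal charge.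

As drawn, from left to right, this step is a bimolecular nucleophilic substitution at an onium salt by an anion.

The atoms to watch are O1, C9 and N6. For all that comes, the level is B3LYP-D3(BJ)/ma-def2-SVP (with p functions on hydrogen) in a conductor-like polarizable continuum model of acetonitrile, the energies are given in electronic energy and a barrier is counted from the complex of the two partners, unless something else is named; the geometries were optimised in that medium too. As for the bonds, the bond orders are of Wiberg's kind, in the IAO basis. The path runs in one stage.

Where on that path does the transition state lie? 36% of the stretch of the path in which the bonds change lies before the transition state. What do O1-C9 and C9-N6 look like at that point? 36% of the way along the stretch of the path in which the bonds change, the electronic energy at B3LYP-D3(BJ)/ma-def2-SVP (with p functions on hydrogen) in a conductor-like polarizable continuum model of acetonitrile lies 19.0 kcal/mol above the complex of the two partners; O1-C9 measures 2.10 Å (bond order 0.31), C9-N6 measures 1.96 Å (0.48). That saddle point carries a barrier of 19.0 kcal/mol above the complex of the two partners, in electronic energy at B3LYP-D3(BJ)/ma-def2-SVP (with p functions on hydrogen) in a conductor-like polarizable continuum model of acetonitrile. Beside it stands a barrier of 22.4 kcal/mol above the complex of the two partners, in electronic energy at ωB97M-V/def2-TZVP//B3LYP-D3(BJ)/ma-def2-SVP (with p functions on hydrogen) in a conductor-like polarizable continuum model of acetonitrile.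

How far have O1-C9 and C9-N6 come at the transition state? Early or late is judged here by the bond orders: on average the two forming and breaking bonds have come 38% of their way at the transition state (early under 40%, late over 60%), which makes it early; the place on the way, in per cent of the stretch, is a second measure.

Then look at C9 again, and at its distances to O1 and to N6. 73% of the way along the stretch of the path in which the bonds change, the electronic energy at B3LYP-D3(BJ)/ma-def2-SVP (with p functions on hydrogen) in a conductor-like polarizable continuum model of acetonitrile lies 6.1 kcal/mol above the complex of the two partners; O1-C9 measures 1.74 Å (bond order 0.70), C9-N6 measures 2.29 Å (0.14). At 73% of that stretch the path is not yet at its end: the energy there lies 24.5 kcal/mol above the minimum at the product end of the path. The path as a whole has a -18.4 kcal/mol reaction energy between the minima at the two ends of the path, in electronic energy at B3LYP-D3(BJ)/ma-def2-SVP (with p functions on hydrogen) in a conductor-like polarizable continuum model of acetonitrile.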